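Look at the board with me: `[CH:3]#[N+:2][S-:5].C[C:7](C)=[CH:4]c1ccco1>>C[C:7]1(C)[S:5][N:2]=[CH:3][C@H:4]1c1ccco1`. The forecaster pictured the chain of C3, N2 and S5 adding across the double bond between C4 and C7. As drawn, from left to right, this step is a 1,3-dipolar cycloaddition of a nitrile sulfide to an alkene. Partner A is `[CH:3]#[N+:2][S-:5]`, which bears N2, C3 and S5, and partner B is `C[C:7](C)=[CH:4]c1ccco1`, which bears C4 and C7.

Now read the drawing. C4 carries the furyl group and one hydrogen, and C7 carries two methyl groups. The drawing demands two new bonds, C3-C4 and S5-C7. The product on the right holds a five-membered ring.

Which partner would give electrons? The forecaster reasoned that the furyl group and the two methyl groups would make the alkene electron-rich. It expected partner A to act as the electron acceptor. The forecaster argued that the filled orbital of the alkene would have its largest coefficient on C4, but that is probably mistaken, since the conjugated furyl group should give C7 a larger coefficient than C4. It thought that C3 would be the stronger accepting end of partner A.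

Where would that leave the two new bonds? The forecaster concluded that C3-C4 would lead and would be the shorter contact at the transition state. It reasoned that sulfur forms long bonds and that the two methyl groups on C7 would keep S5-C7 stretched. For each of the two contacts it guessed a length. With both bonds still long, the transition state should sit early on the way to the ring.

And how high should the climb be? The forecaster judged that a reactive dipole and two neutral partners would keep the barrier in check. It thought that the methyl groups at C7 and a mismatch in polarization would push the barrier up. It guessed one figure for the enthalpy barrier.

Now let the calculation speak, and take the geometry before any energy. The path runs in one stage. The saddle point has C3-C4 at 2.19 Å at the transition state. The forecast of 2.25 Å for C3-C4 came out 0.06 Å too long, which counts as a hit. And the sulfur side? The optimised structure has S5-C7 at 2.81 Å. The forecast of 2.65 Å for S5-C7 came out 0.16 Å too short. In the finished ring you find C3-C4 at 1.52 Å at the product end of the path and S5-C7 at 1.88 Å.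

How far have the bonds travelled at the saddle point? You need a yardstick for that: by bond order is meant the Wiberg bond order in the IAO basis, by charge the IAO charge, at B3LYP-D3(BJ)/def2-SVP. The structure carries a bond order of 0.30 for C3-C4 at the transition state and a bond order of 0.25 for S5-C7. Beside them stand a bond order of 2.23 for C3-N2 and a bond order of 1.49 for C4-C7. C3-C4 has covered 31% of the way to its product bond order, and S5-C7 has covered 27% of the way to its product bond order. On average the two forming bonds stand at 29% of their change in bond order, and the calculation reports a synchronicity of 0.92 at the transition state. The blind forecast that the transition state would be early holds: the transition state is early.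

What about charge between the partners? Partner B has given up 0.03 e of charge at the transition state, and partner A has taken up 0.03 e of charge at the transition state. Now look at the frontier orbitals of the two molecules. The gap from the HOMO of partner B to the LUMO of partner A at B3LYP-D3(BJ)/def2-SVP, 4.8 eV, is smaller than the gap from the HOMO of partner A to the LUMO of partner B at B3LYP-D3(BJ)/def2-SVP, 5.6 eV.

Time for energies, and you need the convention. Unless something else is named, an energy here is an enthalpy at M06-2X/def2-TZVP on geometries from B3LYP-D3(BJ)/def2-SVP in the gas phase, and a barrier is counted from the separated molecules. For the whole step you get a reaction energy in enthalpy between the separate, relaxed molecules of the two sides at M06-2X/def2-TZVP//B3LYP-D3(BJ)/def2-SVP in the gas phase that comes to -41.5 kcal/mol. What does it cost to bring the partners into shape? The electronic distortion energy of partner A at B3LYP-D3(BJ)/def2-SVP in the gas phase, 15.6 kcal/mol, is larger than that of partner B, 8.6 kcal/mol. Set against this cost you have an electronic interaction energy of -16.6 kcal/mol between the two distorted partners at the transition state at B3LYP-D3(BJ)/def2-SVP in the gas phase. The 15.6 kcal/mol of electronic energy to distort partner A, the 8.6 kcal/mol of electronic energy to distort partner B and the electronic interaction energy of -16.6 kcal/mol between them add up to the barrier of 7.6 kcal/mol in electronic energy above the separated molecules at B3LYP-D3(BJ)/def2-SVP in the gas phase.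

How high is the climb? The calculation arrives at a barrier of 13.5 kcal/mol in enthalpy above the separated molecules at M06-2X/def2-TZVP//B3LYP-D3(BJ)/def2-SVP in the gas phase. The blind forecast of 16.0 kcal/mol for the barrier in enthalpy above the separated molecules at M06-2X/def2-TZVP//B3LYP-D3(BJ)/def2-SVP in the gas phase came out 2.5 kcal/mol too high.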